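Which bonds change when a diene carrying a cyano group meets an alkyne carrying a cyano group, and what does each reacting atom bear in the product?

In `C/[CH:8]=[CH:4]/[CH:1]=[CH:9]/C#N.N#C[C:2]#[CH:7]>>C[C@@H:8]1[CH:4]=[CH:1][C@H:9](C#N)[C:2](C#N)=[CH:7]1`, a methyl group sits on C8 and a cyano group on C9, the two ends of the diene, while a cyano group sits on C2 of the alkyne and a hydrogen on its other end, C7. The step drawn here, read from left to right, is a Diels-Alder reaction with an alkyne as the dienophile.

The diene is a chain of four carbons, C8, C4, C1 and C9, with one double bond between C8 and C4 and another between C1 and C9, joined by the single bond C4-C1. Each of these four carbons bears one hydrogen, and both double bonds are drawn trans. The alkyne is terminal, with a triple bond between C7 and C2.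

Two bonds form. C8-C7 forms between the methyl-bearing end of the diene and the hydrogen-bearing end of the alkyne, and C9-C2 forms between the two carbons that bear cyano groups. C8-C4 drops to a single bond, and C1-C9 drops to a single bond. C4-C1 rises to a double bond. C7-C2 drops from a triple bond to a double bond. At the saddle point the reacting atoms C8, C4, C1, C9, C2 and C7 form a ring of six atoms.

The product is a six-membered carbon ring with double bonds at C4-C1 and C7-C2. C8 now bears the methyl group and a hydrogen, C9 a cyano group and a hydrogen, and both are drawn as stereocentres. The two cyano groups stand on neighbouring ring atoms, C9 and C2.

Both barriers count from the separated molecules, at B3LYP-D3(BJ)/def2-SVP in the gas phase, with geometries and harmonic frequencies of that level; in this class two molecules meet at the saddle point. Zero-point energy is what a molecule's vibrations keep at absolute zero; a barrier takes in its change from starting point to saddle point. The barrier goes from 16.3 kcal/mol in electronic energy to 17.2 kcal/mol with zero-point energy: by +0.9 kcal/mol. 78 reactions counted for the class: a median correction of +1.0 kcal/mol, four in five between +0.6 kcal/mol and +1.2 kcal/mol. Adding 1.0 kcal/mol to the electronic barrier of each of these reactions gave the one with zero-point energy to within 0.4 kcal/mol in at least four cases in five: the margin to keep. For this reaction the sum is 17.3 kcal/mol, the computed barrier 17.2 kcal/mol: a gap of 0.1 kcal/mol, inside the margin.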